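Bonds to make in `COC(=O)[C:4]#[N+:2][S-:7].c1coc([C:3]#[N:9])n1>>COC(=O)[c:4]1[n:2][s:7][c:3](-c2ncco2)[n:9]1`: C4-N9 and S7-C3, and the drawing has no bond that breaks. C4-N2 and N9-C3 are both drawn triple on the left, and both are ring bonds on the right. As drawn, N2 carries the positive charge and S7 the negative one, C4 holds the ester group, and C3 holds the other ring. The new ring in the product has five atoms: C4, N2, S7, C3 and N9. The step drawn here, read from left to right, is a 1,3-dipolar cycloaddition of a nitrile sulfide to a cyano group.

Setup to remember: the saddle point and the minima on both sides were optimised at B3LYP-D3(BJ)/def2-SVP, and every other level here is a single point on those geometries. How high is the barrier where the geometries were found? What do the other levels give? How far does each value lie from the first one?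

For bookkeeping, unless something else is named, barriers are counted from the separated molecules and given in electronic energy, in the gas phase, at B3LYP-D3(BJ)/def2-SVP. The reference number from the calculation is a barrier of 3.2 kcal/mol at B3LYP-D3(BJ)/def2-SVP in the gas phase, in electronic energy, above the separated molecules. The first single point yields a barrier of 3.5 kcal/mol at B3LYP-D3(BJ)/6-31G(d)//B3LYP-D3(BJ)/def2-SVP in the gas phase, in electronic energy, above the separated molecules. The next two levels share a functional and differ in basis set. The first of this pair has a barrier of 7.1 kcal/mol at M06-2X/6-311+G(d,p)//B3LYP-D3(BJ)/def2-SVP in the gas phase, in electronic energy, above the separated molecules. Its partner has a barrier of 7.7 kcal/mol at M06-2X/def2-TZVP//B3LYP-D3(BJ)/def2-SVP in the gas phase, in electronic energy, above the separated molecules. Two levels remain, each with a functional of its own. One of them returns a barrier of 6.0 kcal/mol at ωB97M-V/def2-TZVP//B3LYP-D3(BJ)/def2-SVP in the gas phase, in electronic energy, above the separated molecules. The last one returns a barrier of 6.7 kcal/mol at ωB97X-D/def2-SVP//B3LYP-D3(BJ)/def2-SVP in the gas phase, in electronic energy, above the separated molecules.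

Now the whole step, product against starting molecules: what does each level assign to it? The reference level computes a -58.3 kcal/mol reaction energy at B3LYP-D3(BJ)/def2-SVP in the gas phase, in electronic energy, between the separate, relaxed molecules of the two sides. Next in the same sequence comes a -58.2 kcal/mol reaction energy at B3LYP-D3(BJ)/6-31G(d)//B3LYP-D3(BJ)/def2-SVP in the gas phase, in electronic energy, between the separate, relaxed molecules of the two sides. The pair sharing a functional starts with a -60.1 kcal/mol reaction energy at M06-2X/6-311+G(d,p)//B3LYP-D3(BJ)/def2-SVP in the gas phase, in electronic energy, between the separate, relaxed molecules of the two sides. Its partner has a -61.3 kcal/mol reaction energy at M06-2X/def2-TZVP//B3LYP-D3(BJ)/def2-SVP in the gas phase, in electronic energy, between the separate, relaxed molecules of the two sides. The remaining two begin with a -65.9 kcal/mol reaction energy at ωB97M-V/def2-TZVP//B3LYP-D3(BJ)/def2-SVP in the gas phase, in electronic energy, between the separate, relaxed molecules of the two sides. My note for the last one reads a -65.1 kcal/mol reaction energy at ωB97X-D/def2-SVP//B3LYP-D3(BJ)/def2-SVP in the gas phase, in electronic energy, between the separate, relaxed molecules of the two sides.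

Back to the barrier, for the offsets, level by level in that sequence. For the first single point, with B3LYP-D3(BJ)/def2-SVP as the reference, B3LYP-D3(BJ)/6-31G(d)//B3LYP-D3(BJ)/def2-SVP moves the barrier, counted from the separated molecules, by no more than 0.3 kcal/mol, in electronic energy in the gas phase: the two values count as about the same. For the first of the pair, with B3LYP-D3(BJ)/def2-SVP as the reference, M06-2X/6-311+G(d,p)//B3LYP-D3(BJ)/def2-SVP gives a barrier, counted from the separated molecules, that is 3.9 kcal/mol higher, in electronic energy in the gas phase. For its partner, with B3LYP-D3(BJ)/def2-SVP as the reference, M06-2X/def2-TZVP//B3LYP-D3(BJ)/def2-SVP gives a barrier, counted from the separated molecules, that is 4.5 kcal/mol higher, in electronic energy in the gas phase. For the next level, with B3LYP-D3(BJ)/def2-SVP as the reference, ωB97M-V/def2-TZVP//B3LYP-D3(BJ)/def2-SVP gives a barrier, counted from the separated molecules, that is 2.8 kcal/mol higher, in electronic energy in the gas phase. And for the final entry in my notes, with B3LYP-D3(BJ)/def2-SVP as the reference, ωB97X-D/def2-SVP//B3LYP-D3(BJ)/def2-SVP gives a barrier, counted from the separated molecules, that is 3.5 kcal/mol higher, in electronic energy in the gas phase.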